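`[CH:1]#[N+:8][CH2-:9].C/[CH:7]=[CH:4]/C>>C[C@@H:7]1[CH:1]=[N:8][CH2:9][C@H:4]1C`

`[CH:1]#[N+:8][CH2-:9].CO/[CH:4]=[CH:7]/C>>CO[C@H:4]1[CH2:9][N:8]=[CH:1][C@@H:7]1C`

The two reactions shown share their class: either one, taken from left to right as drawn, is a 1,3-dipolar cycloaddition of a nitrile ylide to an alkene.

The nitrile ylide is the same in the methyl member and the methoxy member: a chain of C1, N8 and C9, with a formal plus charge on N8 and a formal minus charge on C9. Beside it on the left-hand side stands an alkene, its double bond between C7 and C4. The right-hand side of each reaction holds one molecule, a five-membered ring with no formal charges. Its ring atoms, in order, are C7, C1, N8, C9 and C4. Two bonds form, C1-C7 and C9-C4. The C7-C4 bond drops to a single bond, and the carbon-nitrogen triple bond appears as a double bond in the ring. The one changed group is on C4: a methyl group in the methyl member, a methoxy group, attached through its oxygen, in the methoxy member. On both sides of each reaction it sits on C4 itself, an atom whose bonds change.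

Only the level changes; the reaction energies stay electronic and in the gas phase; either member's reaction energy is a difference between the separate, relaxed molecules of the two sides: right-hand side less left-hand side; the same structures, those optimised at B3LYP-D3(BJ)/def2-SVP, are used at both levels; lower means more negative or less positive, and a lower member is named only where the two differ by more than 1.0 kcal/mol.

The methyl member has a reaction energy of -68.7 kcal/mol at B3LYP-D3(BJ)/def2-SVP, the methoxy member one of -65.3 kcal/mol, so that the methyl member lies 3.4 kcal/mol lower.

At ωB97M-V/def2-TZVP the methyl member shows a reaction energy of -74.9 kcal/mol, the methoxy member one of -72.9 kcal/mol: a difference of 2.0 kcal/mol, and the methyl member lies lower.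

The difference, the methoxy member's reaction energy less the methyl member's, is itself a reaction energy: that of a formal exchange, the methoxy member's reaction run forwards and the methyl member's run backwards.

The methyl member's reaction energy shifts by -6.2 kcal/mol between B3LYP-D3(BJ)/def2-SVP and ωB97M-V/def2-TZVP; the methoxy member's shifts by -7.6 kcal/mol; the difference was +3.4 kcal/mol and becomes +2.0 kcal/mol: a change of 1.4 kcal/mol.

The count for this class covers 328 pairs built from 315 reactions: this change of level shifts a reaction energy by 6.4 kcal/mol and the difference within a pair by 0.5 kcal/mol, median sizes; in eight pairs out of ten the difference changes by at most 1.1 kcal/mol; for the 225 pairs that can be ranked at B3LYP-D3(BJ)/def2-SVP, the ranking at ωB97M-V/def2-TZVP is the same in 201, reversed in none and too close to call in 24; this pair is one of the pairs counted for the class.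

If a further pair from the class is to be judged, take the difference as it stands at B3LYP-D3(BJ)/def2-SVP and use that value at ωB97M-V/def2-TZVP: eight pairs out of ten stay within 1.1 kcal/mol; the ranking is kept in 201 of 225 ranked pairs; for a single reaction energy the median shift is 6.4 kcal/mol: at least twice a difference's 0.5 kcal/mol; what is measured is the change of level, not the error of either level.

Held against that rule, this pair's difference changes by 1.4 kcal/mol, outside the rule's 1.1 kcal/mol; at B3LYP-D3(BJ)/def2-SVP as at ωB97M-V/def2-TZVP, the lower reaction energy belongs to the methyl member.

How often such an estimate holds was counted on some computed cases of the class; for further cases it may hold less often.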